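Question: for the ring contraction `C[c:3]1o[c:2](=O)[n:6](C)[c:7]1N>>C[C@@:3]1(/[C:7](N)=[N:6]/C)O[C:2]1=O`, what did a forecast made from the structures alone say about the barrier, the two reacting distances and the position of the saddle point, and what does the calculation give?

The forecaster could see the drawn structures of `C[c:3]1o[c:2](=O)[n:6](C)[c:7]1N` and `C/[N:6]=[C:7](\N)[C@:3]1(C)O[C:2]1=O`, the list of bonds that change, and the method and medium to be used. It could see no energy, no distance and no bond order. From the drawings anyone can read the following. The reactant is a five-membered ring that holds one oxygen, one nitrogen and three carbons. C2 is the ring carbon that bears the exocyclic carbonyl oxygen. N6 bears a methyl group, C7 an amino group, and C3 a methyl group. In the step C2-C3 forms and N6-C2 breaks. The product therefore has a three-membered ring made of C3, the ring oxygen and C2. C7, N6 and the amino nitrogen now hang from C3 as a side chain. In that chain N6-C7 rises to a double bond and C7-C3 drops to a single bond. The four reacting atoms C2, C3, C7 and N6 make up a ring of four atoms at the transition state.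

The forecaster reasoned that the step should be costly. It argued that the flat conjugated heterocycle would give up its cyclic stabilisation, that C3 would have to become a quaternary tetrahedral centre, and that C2 would end in a small lactone ring with badly compressed angles. In the forecaster's view the new conjugated side chain could repay only part of that cost. The forecaster concluded that the reaction should be strongly endothermic, and it inferred that the transition state would therefore be late and would look like the product. The forecaster pictured the new carbon-carbon bond as already largely made there, so its length was expected to lie only somewhat beyond that of a normal single bond. The old carbon-nitrogen bond was expected to be clearly broken but still within bonding reach. For the barrier, the forecaster judged that a migration of this kind should sit above typical pericyclic values.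

Now the calculation, geometry first. As for the course of the path, the path runs in one stage. The saddle point has a single imaginary frequency of 490i cm-1. The calculation gives 1.68 Å for C2-C3 and 1.72 Å for N6-C2 at the transition state. For reference, the breaking bond starts from an N6-C2 distance of 1.38 Å at the reactant end of the path, and the forming bond ends at a C2-C3 distance of 1.46 Å at the product end of the path.

How far have the bonds changed at that point? On the terms used, bond orders are Wiberg bond orders in the IAO basis and charges are IAO charges, at B3LYP-D3(BJ)/def2-SVP. The calculation finds a bond order of 0.55 for C2-C3 at the transition state and a bond order of 0.57 for N6-C2. In terms of progress, C2-C3 has made 59% of its change in bond order, and N6-C2 has made 50% of its change in bond order. On average the two forming and breaking bonds stand at 54% of their change in bond order. The two bonds of the side chain show a bond order of 1.41 for N6-C7 and a bond order of 1.11 for C7-C3. The calculation also gives a synchronicity of 0.91 at the transition state.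

The energies come next. By convention, the level is M06-2X/def2-TZVP//B3LYP-D3(BJ)/def2-SVP in the gas phase and the energies are given in electronic energy, unless something else is named; a barrier is counted from the minimum at the reactant end of the path. The calculation gives a barrier of 71.5 kcal/mol in electronic energy above the minimum at the reactant end of the path at M06-2X/def2-TZVP//B3LYP-D3(BJ)/def2-SVP in the gas phase. For the whole step it gives a reaction energy of 38.4 kcal/mol in electronic energy between the minima at the two ends of the path at M06-2X/def2-TZVP//B3LYP-D3(BJ)/def2-SVP in the gas phase.

The verdicts follow item by item. On the height of the barrier: the blind forecast of 60.0 kcal/mol for the barrier in electronic energy above the minimum at the reactant end of the path at M06-2X/def2-TZVP//B3LYP-D3(BJ)/def2-SVP in the gas phase came out 11.5 kcal/mol too low. On the position of the saddle point: the blind forecast that the transition state would be late does not hold: the saddle point is central. On the forming bond: the blind forecast of 1.90 Å for C2-C3 at the transition state came out 0.22 Å too long. On the breaking bond: the forecast of 2.00 Å for N6-C2 came out 0.28 Å too long.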